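Student: If I swap the formyl group on the acceptor alkene for a trans iminomethyl group, what happens to the double hydrogen transfer from propene?

What does one atom's difference, two bonds off from the nearest new bond, do to the barrier and to the saddle point? Begin with the structures. In the iminomethyl (trans) member the reaction is `[H]/N=C/[CH:5]=[CH2:8].C=[CH:3][CH3:6]>>C=[C:3]=[CH2:6].[H]/N=C/[CH2:5][CH3:8]`, and in the formyl member it is `O=C[CH:5]=[CH2:8].C=[CH:3][CH3:6]>>C=[C:3]=[CH2:6].O=C[CH2:5][CH3:8]`. Propene, `C=[CH:3][CH3:6]`, is the same in both. It gives up two hydrogens: C3-H3 breaks and C6-H6 breaks, C3-C6 rises to a double bond, and allene is left. The other reactant takes them up: H3-C5 forms and H6-C8 forms, and C5-C8 drops to a single bond. The reacting atoms form a ring of six atoms at the transition state. The varied group is bonded to C5, an atom that receives a hydrogen, and what changes inside the group is the atom at its outer end, oxygen in `C=CC=O` and a nitrogen bearing hydrogen in `[H]/N=C/C=C`.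

Three questions are open. How high is each barrier? Which of the four forming and breaking bonds has come further at each saddle point? Where does charge sit on the carbon that carries the group?

A convention comes before any energy: unless something else is named, an energy here is an electronic energy at B3LYP-D3/TZVP in the gas phase, and a barrier is counted from the separate reactants, each as the data set optimised it on its own. The energies are the RGD1 data set's own, at B3LYP-D3/TZVP; the set assigned each saddle point to its reaction with a trained classifier and reports no path followed from any of them at a DFT level; bond orders and charges are ours, at B3LYP-D3(BJ)/def2-SVP on the data set's geometries. For the barriers, the calculation finds that from the formyl member to the iminomethyl (trans) member the barrier in electronic energy at B3LYP-D3/TZVP in the gas phase (above the separate reactants, each as the data set optimised it on its own) goes up by 1.2 kcal/mol, from 53.1 kcal/mol to 54.3 kcal/mol.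

Now the saddle points, with one definition: by bond order is meant the Wiberg bond order in the IAO basis, by charge the IAO charge, at B3LYP-D3(BJ)/def2-SVP on the data set's geometries. The group stands on C5. The bond to ask about there is H3-C5, set against its partner on the other alkene carbon. In the iminomethyl (trans) member, at the transition state of the iminomethyl (trans) member, H3-C5 is less advanced than H6-C8, and C3-H3 and H3-C5 are about equally far along at the transition state of the iminomethyl (trans) member. On the propene side of that member, C6-H6 is further along than C3-H3 at the transition state of the iminomethyl (trans) member. Turn to the formyl member with the same questions: at the transition state of the formyl member, H3-C5 is less advanced than H6-C8, and at the transition state of the formyl member, C3-H3 and H3-C5 are about equally far along. For its two breaking bonds, C6-H6 is further along than C3-H3 at the transition state of the formyl member. On position, the transition state is central in both members.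

What of the charge on C5? Computed side by side, the charge on C5 at the transition state of the formyl member, -0.22 e, is more negative than that at the transition state of the iminomethyl (trans) member, -0.18 e. On the methyl carbon of propene the two saddle points show -0.32 e on C6 at the transition state of the formyl member and -0.34 e on C6 at the transition state of the iminomethyl (trans) member. Across the remaining quantities, the two members are about the same in the mean share of their change in bond order that the four forming and breaking bonds have made, the charge on H3, the charge on C3, the charge on H6, the charge on C8 and the synchronicity, all at the transition state. As for the two product sides, the reaction energy in electronic energy at B3LYP-D3/TZVP in the gas phase (between the molecules of the two sides, each as the data set optimised it on its own) for the formyl member, 10.6 kcal/mol, is lower than that for the iminomethyl (trans) member, 11.9 kcal/mol.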